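`CC(C)/[CH:2]=[S+:3]/[O-:4].C[C:9](C)=[CH:8]C(F)F>>CC(C)[C@@H:2]1[S:3][O:4][C@H:8](C(F)F)[C:9]1(C)C`

`CC(C)/[CH:2]=[S+:3]/[O-:4].C[C:9](C)=[CH:8]C=O>>CC(C)[C@@H:2]1[S:3][O:4][C@H:8](C=O)[C:9]1(C)C`

As drawn, from left to right, either reaction is a 1,3-dipolar cycloaddition of a sulfine (a thiocarbonyl oxide) to an alkene.

Both reactions start from the same dipole, a sulfine whose C2 bears an isopropyl group and one hydrogen and is doubly bonded to S3, with the formal positive charge on S3 and the formal negative charge on O4. The alkene partners also share a common frame: C9 bears two methyl groups, and C8, at the other end of the double bond, bears one hydrogen and one further carbon substituent. Two bonds form in each reaction: C2-C9 and O4-C8. Each new bond links one end of the dipole to one end of the alkene. C2-S3 drops to a single bond, C9-C8 drops to a single bond, and no bond is drawn as breaking. The one group changed sits on C8: the difluoromethyl member carries a difluoromethyl group there, the formyl member a formyl group. This group is attached directly to a reacting atom, one that gains a bond to O4. The products are saturated rings of five atoms, running C2, S3, O4, C8, C9, with no formal charges; each keeps the isopropyl group on C2, the two methyl groups on C9 and its own group on C8.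

A barrier means, for both members, the height above the separated molecules; the numbers compared are electronic energies at B3LYP-D3(BJ)/def2-SVP; both media use one set of geometries, optimised in the gas phase; a gap is called only where it is larger than 1.0 kcal/mol.

The difluoromethyl member comes to a barrier of 8.9 kcal/mol in the gas phase, the formyl member to one of 12.5 kcal/mol: the difluoromethyl member has the lower barrier, by 3.6 kcal/mol.

In a conductor-like polarizable continuum model of toluene one finds a barrier of 10.6 kcal/mol for the difluoromethyl member and of 12.9 kcal/mol for the formyl member: the two lie 2.3 kcal/mol apart, and the difluoromethyl member has the lower barrier.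

From the gas phase to the conductor-like model of toluene the difluoromethyl member's barrier moves by +1.7 kcal/mol and the formyl member's by +0.4 kcal/mol; the gap between the two, counted as the formyl member's barrier less the difluoromethyl member's, changes from +3.6 kcal/mol to +2.3 kcal/mol, by 1.3 kcal/mol.

Taking the counted pairs of the class together, 436 pairs of 356 reactions, a gap moves by 0.3 kcal/mol in the median where a barrier moves by 1.2 kcal/mol (sizes alone), and by 0.6 kcal/mol or less in eight pairs of ten; where the gap is called in the gas phase, in 297 pairs, the order holds in the conductor-like model of toluene in 272, turns in none and is too close to call in 25; the count takes in this pair too.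

Turning to a further pair of the class, the gap in the gas phase stands for the gap in the conductor-like model of toluene, give or take 0.6 kcal/mol in eight cases of ten; a single barrier is another matter: its median move, 1.2 kcal/mol, is at least twice the gap's, 0.3 kcal/mol; these numbers leave aside how near the continuum model comes to the truth.

This pair's gap moves by 1.3 kcal/mol, beyond the allowance of 0.6 kcal/mol; the pair's order holds: the difluoromethyl member has the lower barrier in the gas phase and in the conductor-like model of toluene.

How often such an estimate holds was counted on some computed cases of the class; for further cases it may hold less often.

The def2-SVP basis is too small for the bonds of oxidised sulfur. B3LYP-D3(BJ)/def2-SVP puts the gas-phase barriers too low: on the same geometries ωB97M-V/def2-TZVP gives 21.7 kcal/mol for the difluoromethyl member and 23.0 kcal/mol for the formyl member. In toluene, by the same solvent shifts as above, they become 23.4 kcal/mol for the difluoromethyl member and 23.4 kcal/mol for the formyl member, so there the two barriers are too close to rank.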